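How high is the barrier of the step `FC(F)[CH2:7][OH:1].C/[N:3]=[CH:8]/c1ccc(Cl)cc1>>FC(F)[CH:7]=[O:1].C[NH:3][CH2:8]c1ccc(Cl)cc1` at each of several levels of theory, and how far do those barriers differ from the one at the level of the geometry?

Two bonds must break and two must form: H7-C7 and O1-H1 break, H7-C8 and H1-N3 form. C7-O1 rises to a double bond and C8-N3 drops to a single bond. C7 carries the difluoromethyl group, C8 carries the chlorophenyl ring, and N3 carries a methyl group. The step drawn here, read from left to right, is an uncatalysed transfer of two hydrogens from an alcohol to an imine.

The saddle point and the minima on both sides were optimised at B3LYP-D3(BJ)/def2-SVP, and every other level here is a single point on those geometries. Three things are open. What barrier does each level give? What reaction energy does each level give? How far does each barrier stand from the one at the geometry's own level?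

Here the level is B3LYP-D3(BJ)/def2-SVP in the gas phase, energies are told in electronic energy and a barrier is measured from the separated molecules, save where something else is named. The geometry's own level gives a barrier that comes to 20.3 kcal/mol in electronic energy above the separated molecules at B3LYP-D3(BJ)/def2-SVP in the gas phase. Keeping the functional and changing the basis set, the calculation arrives at a barrier that comes to 22.0 kcal/mol in electronic energy above the separated molecules at B3LYP-D3(BJ)/6-31G(d)//B3LYP-D3(BJ)/def2-SVP in the gas phase. Three further single points share one basis set and differ in functional. Of these, the first yields a barrier that comes to 31.6 kcal/mol in electronic energy above the separated molecules at M06-2X/def2-TZVP//B3LYP-D3(BJ)/def2-SVP in the gas phase. The second yields a barrier that comes to 30.5 kcal/mol in electronic energy above the separated molecules at ωB97M-V/def2-TZVP//B3LYP-D3(BJ)/def2-SVP in the gas phase. The third yields a barrier that comes to 28.5 kcal/mol in electronic energy above the separated molecules at ωB97X-D/def2-TZVP//B3LYP-D3(BJ)/def2-SVP in the gas phase.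

Now the two sides of the step, the alcohol and imine on the left, the aldehyde and amine on the right. The geometry's own level has a 6.9 kcal/mol reaction energy in electronic energy between the separate, relaxed molecules of the two sides at B3LYP-D3(BJ)/def2-SVP in the gas phase. With the changed basis set there is a 6.4 kcal/mol reaction energy in electronic energy between the separate, relaxed molecules of the two sides at B3LYP-D3(BJ)/6-31G(d)//B3LYP-D3(BJ)/def2-SVP in the gas phase. The first of the three further levels has an 8.5 kcal/mol reaction energy in electronic energy between the separate, relaxed molecules of the two sides at M06-2X/def2-TZVP//B3LYP-D3(BJ)/def2-SVP in the gas phase. The second has a 6.5 kcal/mol reaction energy in electronic energy between the separate, relaxed molecules of the two sides at ωB97M-V/def2-TZVP//B3LYP-D3(BJ)/def2-SVP in the gas phase. The third has a 5.7 kcal/mol reaction energy in electronic energy between the separate, relaxed molecules of the two sides at ωB97X-D/def2-TZVP//B3LYP-D3(BJ)/def2-SVP in the gas phase.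

That leaves the differences between barriers, taken against the geometry's own level and in the same order. For the changed basis set, going from B3LYP-D3(BJ)/def2-SVP to B3LYP-D3(BJ)/6-31G(d)//B3LYP-D3(BJ)/def2-SVP, in electronic energy in the gas phase, raises the barrier, counted from the separated molecules, by 1.7 kcal/mol. For the first of the three further levels, going from B3LYP-D3(BJ)/def2-SVP to M06-2X/def2-TZVP//B3LYP-D3(BJ)/def2-SVP, in electronic energy in the gas phase, raises the barrier, counted from the separated molecules, by 11.3 kcal/mol. For the second, going from B3LYP-D3(BJ)/def2-SVP to ωB97M-V/def2-TZVP//B3LYP-D3(BJ)/def2-SVP, in electronic energy in the gas phase, raises the barrier, counted from the separated molecules, by 10.2 kcal/mol. For the third, going from B3LYP-D3(BJ)/def2-SVP to ωB97X-D/def2-TZVP//B3LYP-D3(BJ)/def2-SVP, in electronic energy in the gas phase, raises the barrier, counted from the separated molecules, by 8.2 kcal/mol.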